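The question is which bonds of `CCC[C@:4]12C(C)=[CH:7][C@H:8]([N:2]=[N:9]1)[N:3]=[N:6]2>>CCC[c:4]1c(C)[cH:7][cH:8][n:2][n:9]1.[N:3]#[N:6]` change and how high the barrier of this step is. The step drawn here, read from left to right, is a retro-Diels-Alder loss of dinitrogen from the bicyclic adduct of an azine and an alkyne. C4-N6 and N3-C8 have to be broken, and no bond between atoms not yet joined has to be made. The reactant is a bicycle with the two bridgehead carbons C4 and C8, linked by three bridges of two atoms each. Two bridges are nitrogen bridges, N6-N3 and N9-N2, each drawn with a double bond, and the third is a carbon bridge with a double bond between C7 and the carbon that bears the methyl group. That methyl-bearing carbon is bonded to C4, which carries a propyl group, while C7 is bonded to C8, which carries one hydrogen. The bridge of N3 and N6 leaves as dinitrogen, in which N6-N3 rises to a triple bond. What remains is the pyridazine `CCC[c:4]1[n:9][n:2][cH:8][cH:7]c1C`, with a newly aromatic six-membered ring of C4, the methyl-bearing carbon, C7, C8, N2 and N9; C4 now bears the propyl group and C8 its hydrogen as ring atoms. Drawn with alternating bonds, the ring has C4-N9 and C8-N2 as double bonds, and N2-N9 drops to a single bond. C8-C7, single in the reactant, gains double-bond character. The two barriers told here count from the reactant at its lowest located minimum; in this class one molecule passes through the saddle point; all at B3LYP-D3(BJ)/def2-SVP, geometries and harmonic frequencies too, as an ideal gas at 298.15 K and 1 atm. From electronic to Gibbs free energy a barrier adds three changes: zero-point energy, thermal enthalpy, and entropy times minus the temperature. A barrier of 0.3 kcal/mol in free energy stands beside this step's electronic barrier of 1.1 kcal/mol: the correction is -0.8 kcal/mol. 53 steps counted for the class: a median correction of -0.8 kcal/mol, four in five between -1.0 kcal/mol and -0.7 kcal/mol; this step's correction lies inside that range. Expect a further step's barrier in free energy to be its electronic barrier less 0.8 kcal/mol, with a margin of 0.2 kcal/mol, as in at least four of five counted steps of the class. Checked on this step itself: 0.3 kcal/mol from the rule, 0.3 kcal/mol from the calculation, a distance of 0.0 kcal/mol, inside the margin.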